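Two molecules go in and one ring comes out: which of its two new bonds comes on first? Here is the step as drawn: `CC(=O)[CH:4]=[N+:8]=[N-:9].C[C:6](C)=[N:7]C(F)(F)F>>CC(=O)[C@@H:4]1[N:8]=[N:9][N:7](C(F)(F)F)[C:6]1(C)C`. As drawn, from left to right, this step is a 1,3-dipolar cycloaddition of a diazo compound to an imine. Partner A is `CC(=O)[CH:4]=[N+:8]=[N-:9]`, which bears C4, N8 and N9, and partner B is `C[C:6](C)=[N:7]C(F)(F)F`, which bears C6 and N7.

Start with the ends that have to meet. C4 carries a hydrogen and a carbonyl group, and it is joined to N8, with N9 at the end of the diazo unit. On partner B, C6 carries two methyl groups and N7 carries a trifluoromethyl group. Two bonds form, C4-C6 and N9-N7, and they close a product ring of five atoms: C4, N8, N9, N7 and C6. C4-N8 drops to a single bond, and C6-N7 drops to a single bond as well. Do the two new bonds come on at one pace, or does one run ahead? Which partner hands charge to the other? What does it cost to bend each molecule into shape? And where does the step end?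

Bond orders are Wiberg bond orders in the IAO basis and charges are IAO charges, at B3LYP-D3(BJ)/def2-SVP. At the saddle point the reacting atoms form a ring of five atoms, and the optimised structure has 1.97 Å for C4-C6 and 2.22 Å for N9-N7 at the transition state. The finished ring has C4-C6 at 1.56 Å at the product end of the path and N9-N7 at 1.37 Å.

How far has each new bond come? The bond order of C4-C6 at the transition state, 0.51, is larger than that of N9-N7, 0.30. The bonds already in place show a C4-N8 bond order of 1.10 at the transition state, a C6-N7 bond order of 1.35 and an N8-N9 bond order of 2.39. C4-C6 has covered 53% of the way to its product bond order, and N9-N7 has covered 26% of the way to its product bond order. Along the path C4-C6 changes before N9-N7, and along the path the bonds change in one stage. On average the two forming bonds stand at 40% of their change in bond order at the transition state, and the saddle point is early.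

Now the charge. Partner A has given up 0.20 e of charge at the transition state, and partner B has taken up 0.20 e of charge at the transition state. Where the new carbon-carbon bond forms, the starting molecules have -0.27 e on C4 at the reactant end of the path and 0.26 e on C6. At the saddle point the same two atoms have -0.16 e on C4 at the transition state and 0.18 e on C6.

Now the price of the step. Barriers are counted from the separated molecules; unless something else is named they are given in enthalpy, in the gas phase, at ωB97M-V/def2-TZVP//B3LYP-D3(BJ)/def2-SVP. The calculation gives a barrier in enthalpy above the separated molecules at ωB97M-V/def2-TZVP//B3LYP-D3(BJ)/def2-SVP in the gas phase that comes to 20.7 kcal/mol. Which of the two molecules pays more to get into shape? The electronic distortion energy of partner A at B3LYP-D3(BJ)/def2-SVP in the gas phase, 27.4 kcal/mol, is larger than that of partner B, 16.9 kcal/mol. Once bent, the two meet with an electronic interaction energy of -26.5 kcal/mol between the two distorted partners at the transition state at B3LYP-D3(BJ)/def2-SVP in the gas phase. With the ring shut, the step ends at a reaction energy in enthalpy between the separate, relaxed molecules of the two sides at ωB97M-V/def2-TZVP//B3LYP-D3(BJ)/def2-SVP in the gas phase that comes to -13.2 kcal/mol.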